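`Fc1ccc([C@H:9]2[CH:2]=[CH:3][S:8]2)cc1>>Fc1ccc(/[CH:9]=[CH:2]/[CH:3]=[S:8])cc1`

`c1coc([C@@H:9]2[CH:2]=[CH:3][S:8]2)n1>>c1coc(/[CH:9]=[CH:2]/[CH:3]=[S:8])n1`

Read from left to right, both reactions drawn here are of one class: each is a four-electron ring opening of a 2H-thiete.

The single change between the two structures is the group on C9: the 4-fluorophenyl member carries a 4-fluorophenyl group there, the oxazol-2-yl member an oxazol-2-yl group. The 4-fluorophenyl group is a six-membered carbon ring with a fluorine atom opposite the point of attachment; the oxazol-2-yl group is a five-membered ring holding one oxygen atom and one nitrogen atom, attached through the carbon between them. Each reactant contains a four-membered ring of one sulfur atom and three carbon atoms. Within that ring, S8 is bonded to C3 and to C9, C3 is double-bonded to C2, and C2 is singly bonded to C9, the saturated ring carbon, which bears one hydrogen and the varied group. In both reactions S8-C9 breaks and the ring opens; no bond forms between atoms that were apart. As drawn, S8-C3 rises to a double bond, C2-C9 rises to a double bond, and C3-C2 drops to a single bond. The varied group sits directly on C9, one end of the breaking bond. Each product is an open-chain thioaldehyde, with the sulfur on C3 and the varied group on C9, and its C2-C9 double bond is drawn trans.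

No structure is optimised anew for the other kind of energy: geometries and harmonic frequencies are those of B3LYP-D3(BJ)/def2-SVP; either member's barrier starts from the reactant at its lowest located minimum; the level and the medium stay the same throughout: B3LYP-D3(BJ)/def2-SVP, in the gas phase; a gap is called only where it is larger than 1.0 kcal/mol; the zero-point-corrected energy is the electronic energy plus the zero-point energy of the harmonic vibrations.

The 4-fluorophenyl member comes to a barrier of 14.0 kcal/mol in electronic energy, the oxazol-2-yl member to one of 15.3 kcal/mol; the 4-fluorophenyl member's is the lower by 1.3 kcal/mol.

The 4-fluorophenyl member's barrier stands at 13.2 kcal/mol and the oxazol-2-yl member's at 14.4 kcal/mol in the zero-point-corrected energy: the two lie 1.2 kcal/mol apart, and the 4-fluorophenyl member has the lower barrier.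

The change from electronic energy to the zero-point-corrected energy moves the 4-fluorophenyl member's barrier by -0.8 kcal/mol and the oxazol-2-yl member's by -0.9 kcal/mol: the gap (the oxazol-2-yl member's barrier less the 4-fluorophenyl member's) goes from +1.3 kcal/mol to +1.2 kcal/mol and so moves by 0.1 kcal/mol.

With 54 pairs of 45 reactions of this class counted, the sizes of the moves have these medians: 0.9 kcal/mol for a barrier, 0.1 kcal/mol for a gap; for eight of ten gaps the move is 0.4 kcal/mol or less; the order that is called in electronic energy, in 37 pairs, stands in the zero-point-corrected energy in 37, is turned round in none and is too close to call in none; this pair is among those counted.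

When a further pair of the class is taken up, what the gap is in electronic energy serves as the estimate in the zero-point-corrected energy, and eight of ten stay within 0.4 kcal/mol of that; a single barrier is another matter: its median move, 0.9 kcal/mol, is at least twice the gap's, 0.1 kcal/mol; the 0.4 kcal/mol comes from the spread of the gaps' moves and says nothing of the error of the harmonic treatment.

The gap of this pair moves by 0.1 kcal/mol, which lies within the 0.4 kcal/mol that covers eight cases of ten; the pair's order holds: the 4-fluorophenyl member has the lower barrier in electronic energy and in the zero-point-corrected energy.

How often such an estimate holds was counted on some computed cases of the class; for further cases it may hold less often.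

Outside that comparison, on the same geometries, the more reliable ωB97M-V/def2-TZVP gives electronic barriers of 21.6 kcal/mol for the 4-fluorophenyl member and 24.1 kcal/mol for the oxazol-2-yl member.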